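How high is the barrier for this step? To answer, begin with the drawing, which takes a rhodium hydride alkene complex to a rhodium alkyl complex: `[RhH:1]<-1(<-[C-]#[O+])(<-[C-:5]#[O+])(<-[P](C(C)(C)C)(C(C)(C)C)C(C)(C)C)<-[CH2:4]=[CH:2]1CN(c1nc2ccc(cc2s1)Cl)S(=O)(c1ccc(N)cc1)=O>>[Rh:1]([C@H:2]([CH3:4])CN(c1nc2ccc(Cl)cc2s1)S(=O)(=O)c1ccc(N)cc1)(<-[P](C(C)(C)C)(C(C)(C)C)C(C)(C)C)(<-[C-:5]#[O+])<-[C-]#[O+]` Both energies and geometries come from the neural network potential OrbMol v2. An arrow in the drawing shows a ligand atom that lends electrons to the metal, and arrows from neighbouring carbons stand together for one side-on hold. In the starting complex Rh1 carries tri-tert-butylphosphine and two carbon monoxide ligands. Besides these, Rh1 carries the hydrogen H1 and the alkene C2-C4. The carbon C5 belongs to one of the carbon monoxide ligands. The alkene is a terminal one: C4 is its methylene end, and C2 carries a methylene group leading to a sulfonamide nitrogen. That nitrogen also holds a chlorinated benzothiazole ring system and a sulfonyl group bearing a para-aminophenyl ring. This long side chain stays untouched in the step. The step is a hydride shift from rhodium to the end carbon of a bound alkene. In the drawing C4-H1 forms while Rh1-H1 and Rh1-C4 break. In the end structure, Rh1 holds C2 as an alkyl carbon, and C4 has become a methyl group. The phosphine and the carbon monoxide ligands stay on the metal.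

Questions remain open. Does the alkene lie ready for the hydrogen? The alkene starts turned across the bond from Rh1 to H1 and must line up on the way. How many arrangements of the ligands enter the calculation? One arrangement of the ligands was computed. How far does the hydrogen travel along its path? Rh1-H1 moves from 1.55 Å in the first minimum to 1.61 Å at the saddle point. C4-H1 is 1.56 Å at the saddle and 1.09 Å in the second minimum. At the saddle point the angle Rh1-H1-C4 comes to 90°. At the transition state Rh1-C4 is 2.24 Å, and Rh1-C2 comes to 2.12 Å at the saddle point. In the first minimum C2-C4 is 1.39 Å, at the transition state 1.44 Å, in the second minimum 1.53 Å. Rh1-C5 passes from 1.92 Å in the first minimum to 1.95 Å at the transition state.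

Now the energies. OrbMol v2 was fitted to ωB97M-V/def2-TZVPD; a small network trained at that level on similar steps corrected its electronic energies. Electronic energies include no zero-point energy, while a hydrogen moves in this step. The zero is the first minimum, with gas-phase electronic energy. The step demands a climb of 16.3 kcal/mol to the saddle point. One initial conformer lies behind the barrier. The second minimum sits 1.9 kcal/mol below the first.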